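How close do the radical carbon and the terminal carbon of the allyl group sit at the transition state of this ring closure, and what does the climb there cost?

The step as drawn is `c1c(cnc(c1)NC(=O)c1c(N(C[CH:8]=[CH2:2])C(=O)c2ccc(cc2)-n2ccccc2=O)[c:5]cc(c1)NS(C)(=O)=O)Cl>>c1cn(-c2ccc(cc2)C(N2c3c(cc(NS(C)(=O)=O)c[c:5]3[CH2:2][CH:8]C2)C(=O)Nc2ccc(cn2)Cl)=O)c(cc1)=O`.

This is a six-membered ring closure by an aryl radical onto an allyl group.

Start with the left side. C5 is the benzene ring carbon with the unpaired electron. One of its neighbours carries a hydrogen. The other carries the amide nitrogen, and that nitrogen holds the allyl group and an acyl group. The next ring carbon along carries the second amide, the one with the chloropyridine on its nitrogen. In the allyl group, C2 is the methylene end and C8 the inner carbon of the double bond.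

Now the changes. C2-C5 forms, and no bond is drawn as breaking. C2-C8 falls to a single bond, and C8 carries the unpaired electron in the product. The product holds a new six-membered ring.

So two questions come up about the transition state: how near are C2 and C5, and how much has the double bond stretched? The double bond in the reactant shows C2-C8 at 1.32 Å at the path's start. The optimised saddle point shows C2-C5 of length 2.36 Å at the transition state, next to a C2-C8 distance of 1.34 Å at the saddle. For comparison, the new ring has a C2-C5 distance of 1.51 Å at the path's product end, next to a C2-C8 distance of 1.49 Å at the product end of the path.

What about the energy? Here gas-phase free energy (low modes after Grimme, 298 K, 1 atm) is meant, measured from the minimum at the start of the path. The origin of both geometries and energies is a neural network potential, OrbMol v2.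

How high is the climb? The calculation gives this closure a 5.3 kcal/mol barrier. The path was followed from one starting conformer.

And where does the step finish? The computed result is a reaction energy of -37.5 kcal/mol, from one end of the path to the other. The potential mimics ωB97M-V in def2-TZVPD.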